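What did the forecaster have to go on? It had the drawn structures, the list of bonds that change, and the level and medium of the calculation. It had no energy, no length and no bond order. The reactant is `CC(N)NC(N)=O`, with labels `C[CH:2](N)[NH:1][C:3](N)=O`. In it C2 carries a methyl group, an amino group, the hydrogen H2 and the nitrogen N1, and N1 is joined to the carbonyl carbon C3. The products are `[H]/[N:1]=[C:2](\C)N` and `N[CH:3]=O`. For that, C2-H2 breaks, C3-H2 forms and N1-C3 breaks. The reacting atoms C2, H2, C3 and N1 make up a ring of four atoms at the transition state.

How high should the barrier be? The forecaster reasoned that the two nitrogen atoms on C2 make H2 hydridic. It thought that the lone pair on N1 could push toward C2 as the hydrogen leaves. To the forecaster the carbonyl carbon was a reasonable acceptor for that hydrogen. Against this, the forecaster argued that overlap across the small ring would be poor and that a strong amide bond would have to be cut. It expected a high barrier for these reasons, though one below that of an unassisted shift of hydrogen.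

Where should the hydrogen stand? The forecaster pictured H2 roughly midway between the two carbon atoms. It expected bond making and bond breaking to be balanced, and it guessed a central transition state.

Now the geometry. At the start, the optimised structure has a C2-H2 distance of 1.11 Å at the reactant end of the path. For the bond that H2 makes to the carbonyl carbon, the saddle point shows a C3-H2 distance of 1.38 Å at the transition state. On this length, the forecast of 1.38 Å for C3-H2 came out exactly right, which counts as a hit. The bond that H2 leaves is found with a C2-H2 distance of 1.64 Å. The forecast of 1.40 Å for C2-H2 came out 0.24 Å too short.

What does the climb cost? Here energies are given in electronic energy at B3LYP-D3(BJ)/def2-SVP in the gas phase, unless something else is named, and a barrier is counted from the minimum at the reactant end of the path. The calculation gives a 77.4 kcal/mol barrier in electronic energy above the minimum at the reactant end of the path at B3LYP-D3(BJ)/def2-SVP in the gas phase. As to its height, the blind forecast of 46.0 kcal/mol for the barrier in electronic energy above the minimum at the reactant end of the path at B3LYP-D3(BJ)/def2-SVP in the gas phase came out 31.4 kcal/mol too low.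

How far have the bonds come at the top? Throughout, charges are IAO charges and bond orders are Wiberg bond orders in the IAO basis. For the two bonds to hydrogen, C2-H2 has made 69% of its change in bond order at the transition state, and C3-H2 has made 57% of its change in bond order. For the amide bond, N1-C3 has made 28% of its change in bond order. In the computed bond orders, on average the three forming and breaking bonds stand at 52% of their change in bond order. Regarding the place of the saddle point on the path, the blind forecast that the transition state would be central holds: the transition state is central.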